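The forecaster thought first of a weak link: the nitrogen-sulfur bond of the left-hand molecule in `CCC[C:5]#[N+:1][S-:3].N#CC[CH:6]=[CH2:2]>>CCC[C:5]1=[N:1][S:3][C@H:6](CC#N)[CH2:2]1`. The step drawn here, read from left to right, is a 1,3-dipolar cycloaddition of a nitrile sulfide to an alkene. Partner A is `CCC[C:5]#[N+:1][S-:3]`, which bears N1, S3 and C5, and partner B is `[CH2:2]=[CH:6]CC#N`, which bears C2 and C6.

What can be read from the drawing alone? C5 carries the propyl chain and is bonded to N1, and N1 is bonded to S3. C6 carries the cyanomethyl group and is double-bonded to the terminal C2. C5-C2 and S3-C6 form, so a five-membered ring closes through C5, N1, S3, C6 and C2. C2-C6 drops to a single bond, and C5-N1 is drawn triple on the left and double on the right.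

The drawing leaves three things open: the height of the barrier, the lengths of the two new contacts at the transition state, and the position of that transition state on the path. The forecaster reasoned that partner A should have little stabilization and should react fast, with a large release of energy. The forecaster concluded that the barrier should be low. For the geometry, the forecaster reasoned that C5-C2 should be the shorter contact. S3-C6 would be the longer one because sulfur should form longer bonds and the substituted carbon C6 should trail. The forecaster concluded that a low barrier and a strongly exothermic step should place the transition state early on the path.

Each of these needs a number, and the energies need a convention. The level is ωB97M-V/def2-TZVP//B3LYP-D3(BJ)/def2-SVP in the gas phase and the energies are given in electronic energy, unless something else is named; a barrier is counted from the separated molecules. The step as a whole comes to a -51.7 kcal/mol reaction energy in electronic energy between the separate, relaxed molecules of the two sides at ωB97M-V/def2-TZVP//B3LYP-D3(BJ)/def2-SVP in the gas phase. How high is the climb on the way there? The calculation gives a barrier of 7.4 kcal/mol in electronic energy above the separated molecules at ωB97M-V/def2-TZVP//B3LYP-D3(BJ)/def2-SVP in the gas phase. The blind forecast of 11.0 kcal/mol for the barrier in electronic energy above the separated molecules at ωB97M-V/def2-TZVP//B3LYP-D3(BJ)/def2-SVP in the gas phase was 3.6 kcal/mol too high.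

Does anything lie between the two ends? The path has a single stage, and its saddle point carries a single imaginary frequency of 369i cm-1.

Now the carbon-carbon contact in that structure. The optimised geometry has C5-C2 measuring 2.20 Å at the transition state. The forecast of 2.20 Å for C5-C2 was exactly right, which counts as a hit.

The sulfur-carbon contact needs the same check, and here the computed structure has S3-C6 measuring 2.74 Å. The forecast of 2.55 Å for S3-C6 was 0.19 Å too short.

And the same two bonds in the finished ring? The ring as computed has C5-C2 measuring 1.52 Å at the product end of the path, with S3-C6 measuring 1.86 Å.

What does it cost to bring the partners into the shape of the saddle point? The electronic distortion energy of partner A at B3LYP-D3(BJ)/def2-SVP in the gas phase, 15.0 kcal/mol, is larger than that of partner B, 6.0 kcal/mol. Against this cost stands an electronic interaction energy of -19.3 kcal/mol between the two distorted partners at the transition state at B3LYP-D3(BJ)/def2-SVP in the gas phase.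

Charges and bond orders come next, and both need a definition. The bond orders are of Wiberg's kind, in the IAO basis and the charges are IAO charges, at B3LYP-D3(BJ)/def2-SVP. Does charge pass between the partners on the way up? Partner A has given up 0.04 e of charge at the transition state, and partner B has taken up 0.04 e of charge at the transition state. Sulfur is the atom to check, and the path offers S3 with a charge of -0.16 e at the reactant end of the path, then S3 with a charge of -0.01 e at the transition state.

Lengths locate the atoms, but what of the electrons between them? For the two new bonds, the bond order of C5-C2 at the transition state, 0.31, and that of S3-C6, 0.26, are about the same. The two bonds already present come in at a bond order of 2.19 for C5-N1 at the transition state and a bond order of 1.64 for C2-C6.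

Which motions make up the crossing itself? C5-C2 makes up 77% of the stretching of the two forming bonds in the imaginary mode, and S3-C6 makes up 23% of the stretching of the two forming bonds in the imaginary mode.

One question remains: where on the path does the saddle point stand? C5-C2 stands at 31% of its change in bond order at the transition state, and S3-C6 stands at 27% of its change in bond order. The two forming bonds have made 29% of their change in bond order on average. Beside this stands a synchronicity of 0.93 at the transition state. The blind forecast that the transition state would be early holds: the saddle point is early.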